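How high is the barrier for this step, and how much does that number depend on the level of theory?

Let us take it slowly. Two bonds have to be made in `c1ccc([N-:2][N+:1]#[CH:9])cc1.CC/[CH:8]=[CH:3]/C>>CC[C@H:8]1[N:2](c2ccccc2)[N:1]=[CH:9][C@@H:3]1C`: C9-C3 and N2-C8. No drawn bond breaks outright. C9-N1 drops to a double bond and C3-C8 drops to a single bond. Read the left side atom by atom: N2 carries the phenyl ring and a formal negative charge, N1 carries a formal positive charge, and C9 is the end carbon with its one hydrogen. In the alkene, C3 bears the methyl group and C8 bears the ethyl group. The product therefore has a ring running through C3, C8, N2, N1 and C9.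

As drawn, from left to right, this step is a 1,3-dipolar cycloaddition of a nitrile imine to an alkene.

At the saddle point of this step, the reacting atoms form a ring of five atoms. This structure and the minima on both sides were optimised at B3LYP-D3(BJ)/def2-SVP in the gas phase, and every other level here is a single point on those geometries. Two questions are open. What does going to each other level do to the barrier? And how high is the barrier at each level? Energies are given in electronic energy at B3LYP-D3(BJ)/def2-SVP in the gas phase and a barrier is counted from the separated molecules, unless something else is named.

Take the shifts one at a time, beginning with the dispersion term.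

At B3LYP-D3(BJ)/def2-SVP, in electronic energy, the D3(BJ) dispersion term lowers the barrier, counted from the separated molecules, by 7.8 kcal/mol.

Next comes a change of basis set alone.

In electronic energy in the gas phase, the change from B3LYP-D3(BJ)/def2-SVP to B3LYP-D3(BJ)/def2-TZVP//B3LYP-D3(BJ)/def2-SVP raises the barrier, counted from the separated molecules, by 2.2 kcal/mol.

Then comes a change of functional on the same basis set.

In electronic energy in the gas phase, the change from B3LYP-D3(BJ)/def2-SVP to PBE0-D3(BJ)/def2-SVP//B3LYP-D3(BJ)/def2-SVP moves the barrier, counted from the separated molecules, by 0.2 kcal/mol: the two values count as about the same.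

The last two levels differ from the starting level in both functional and basis set.

In electronic energy in the gas phase, the change from B3LYP-D3(BJ)/def2-SVP to M06-2X/6-311+G(d,p)//B3LYP-D3(BJ)/def2-SVP raises the barrier, counted from the separated molecules, by 3.1 kcal/mol.

In electronic energy in the gas phase, the change from B3LYP-D3(BJ)/def2-SVP to ωB97X-D/6-311+G(d,p)//B3LYP-D3(BJ)/def2-SVP raises the barrier, counted from the separated molecules, by 3.2 kcal/mol.

Now for the barriers themselves, in the same order, beginning at the level of the geometry. The starting point is a 4.2 kcal/mol barrier at B3LYP-D3(BJ)/def2-SVP in the gas phase, in electronic energy, above the separated molecules. The dispersion-free level has a 12.0 kcal/mol barrier at B3LYP/def2-SVP//B3LYP-D3(BJ)/def2-SVP in the gas phase, in electronic energy, above the separated molecules. The change of basis set brings a 6.4 kcal/mol barrier at B3LYP-D3(BJ)/def2-TZVP//B3LYP-D3(BJ)/def2-SVP in the gas phase, in electronic energy, above the separated molecules. The change of functional on the same basis set brings a 4.0 kcal/mol barrier at PBE0-D3(BJ)/def2-SVP//B3LYP-D3(BJ)/def2-SVP in the gas phase, in electronic energy, above the separated molecules. The first of the remaining two levels has a 7.3 kcal/mol barrier at M06-2X/6-311+G(d,p)//B3LYP-D3(BJ)/def2-SVP in the gas phase, in electronic energy, above the separated molecules. The second has a 7.4 kcal/mol barrier at ωB97X-D/6-311+G(d,p)//B3LYP-D3(BJ)/def2-SVP in the gas phase, in electronic energy, above the separated molecules.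

You may also ask about the whole step, from the two separate reactants to the ring product. Here the order of levels stays the same. The calculation starts with a -64.3 kcal/mol reaction energy at B3LYP-D3(BJ)/def2-SVP in the gas phase, in electronic energy, between the separate, relaxed molecules of the two sides. The dispersion-free level has a -54.3 kcal/mol reaction energy at B3LYP/def2-SVP//B3LYP-D3(BJ)/def2-SVP in the gas phase, in electronic energy, between the separate, relaxed molecules of the two sides. The change of basis set brings a -57.1 kcal/mol reaction energy at B3LYP-D3(BJ)/def2-TZVP//B3LYP-D3(BJ)/def2-SVP in the gas phase, in electronic energy, between the separate, relaxed molecules of the two sides. The change of functional on the same basis set brings a -73.7 kcal/mol reaction energy at PBE0-D3(BJ)/def2-SVP//B3LYP-D3(BJ)/def2-SVP in the gas phase, in electronic energy, between the separate, relaxed molecules of the two sides. The first of the remaining two levels has a -69.0 kcal/mol reaction energy at M06-2X/6-311+G(d,p)//B3LYP-D3(BJ)/def2-SVP in the gas phase, in electronic energy, between the separate, relaxed molecules of the two sides. The second has a -70.0 kcal/mol reaction energy at ωB97X-D/6-311+G(d,p)//B3LYP-D3(BJ)/def2-SVP in the gas phase, in electronic energy, between the separate, relaxed molecules of the two sides.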